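`C[N+:8](C)([CH2-:1])[CH2:4][CH2:5]C(F)(F)F`

Two methyl groups, the negatively charged methylene carbon C1 and the methylene carbon C4 sit on the positively charged nitrogen N8, and a trifluoromethyl group sits on C5, next to C4, in the step `C[N+:8](C)([CH2-:1])[CH2:4][CH2:5]C(F)(F)F>>C[N:8](C)[CH3:1].FC(F)(F)[CH:5]=[CH2:4]`. The step drawn here, read from left to right, is an alpha',beta elimination of a free ammonium ylide over five centres, the ylide carbon taking the beta hydrogen, giving an alkene and a tertiary amine. The left side is a single molecule, the ylide `[CH2-:1][N+:8](C)(C)[CH2:4][CH2:5]C(F)(F)F`, and it carries both formal charges, plus on N8 and minus on C1, on neighbouring atoms. C5 bears two hydrogens, one of them H5, and C1 and C4 bear two hydrogens each. The right side holds two neutral molecules: the tertiary amine `C[N:8](C)[CH3:1]`, which is trimethylamine, and the alkene `[CH2:4]=[CH:5]C(F)(F)F`. One bond is new on the product side, H5-C1, and it makes C1 the third methyl group on N8. Two bonds break, H5-C5 and C4-N8. H5 passes from C5 to C1, and N8 is left with three carbon neighbours and no formal charge. C5-C4 rises to a double bond. In the alkene, C4 is a methylene end, and C5 bears one hydrogen. Each reaction energy is taken between the separate, relaxed molecules of the two sides; only the level of the energy changes: the geometries are those of B3LYP-D3(BJ)/def2-SVP; the comparison is of electronic energies in the gas phase. At B3LYP/def2-SVP this step's reaction energy is -46.1 kcal/mol; at B3LYP-D3(BJ)/def2-SVP it is -38.6 kcal/mol, a shift of +7.5 kcal/mol. In this class, with 34 steps counted, the median shift is +7.7 kcal/mol, with eight of ten between +6.8 kcal/mol and +7.9 kcal/mol; this step is among those counted and lies inside that span. For a further step in this class, its reaction energy at B3LYP/def2-SVP plus 7.7 kcal/mol stands for the one at B3LYP-D3(BJ)/def2-SVP, with a margin of 0.9 kcal/mol, as far as that span reaches from the median; the margin tells how well the one level can stand in for the other in this class, not how accurate either is. For this step the rule yields -46.1 kcal/mol plus 7.7 kcal/mol, that is -38.4 kcal/mol, where B3LYP-D3(BJ)/def2-SVP gives -38.6 kcal/mol, a gap of 0.2 kcal/mol, inside the margin.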